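`O=[C:5]=[CH:2]F.N#Cc1cccc([CH:7]=[O:6])c1>>N#Cc1cccc([C@@H:7]2[C@@H:2](F)[C:5](=O)[O:6]2)c1`

`C[CH:2]=[C:5]=O.N#Cc1cccc([CH:7]=[O:6])c1>>C[C@@H:2]1[C:5](=O)[O:6][C@H:7]1c1cccc(C#N)c1`

One class holds both reactions shown: taken from left to right as drawn, either one is a [2+2] cycloaddition of a ketene with a carbonyl compound to a beta-lactone.

Both members share one left-hand partner, a benzaldehyde with a cyano group meta to the formyl group, whose carbonyl carbon is C7 and whose carbonyl oxygen is O6. Beside it on the left-hand side, each member has a ketene: C5 is its central carbon, doubly bonded to its oxygen and to C2, and C2 carries one hydrogen and the group that varies. The right-hand side of each member is one molecule, a beta-lactone built on a four-membered ring of three carbons and one oxygen. Its ring runs from C2 through C5, O6 and C7 back to C2. That side has two bonds that the left-hand side lacks: C2-C7 forms, and C5-O6 forms. Nothing drawn on the left is gone outright; C2-C5 drops to a single bond, and C7-O6 drops to a single bond. The one group changed stands on C2: the fluoro member has a fluorine atom there, the methyl member a methyl group. On both sides of each reaction that group sits directly on C2, an atom whose bonds change; on the right-hand side, C2 is the ring carbon between C5 and C7.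

What is compared throughout is the electronic reaction energy at B3LYP-D3(BJ)/def2-SVP; both reaction energies are defined alike: the difference between the separate, relaxed molecules of the two sides, with the left-hand side subtracted; a difference of 1.0 kcal/mol or less is too close to call; above that, the lower reaction energy is the more negative or less positive one; in the solvent model no structure is relaxed again: reactants and products stand as optimised in the gas phase.

In the gas phase the fluoro member shows a reaction energy of -39.6 kcal/mol, the methyl member one of -30.3 kcal/mol, so that the fluoro member lies 9.3 kcal/mol lower.

The reaction energies in a conductor-like polarizable continuum model of acetonitrile are -40.1 kcal/mol (the fluoro member) and -31.1 kcal/mol (the methyl member), so that the fluoro member lies 9.0 kcal/mol lower.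

Subtracting the fluoro member's reaction energy from the methyl member's gives the energy of a formal exchange: the methyl member's reaction forwards, the fluoro member's backwards.

Putting the conductor-like model of acetonitrile in place of the gas phase shifts the fluoro member's reaction energy by -0.5 kcal/mol and the methyl member's by -0.8 kcal/mol; the difference between the two changes by 0.3 kcal/mol, from +9.3 kcal/mol to +9.0 kcal/mol.

The count for this class covers 461 pairs built from 357 reactions: a reaction energy shifts by 0.5 kcal/mol in the median, a difference by 0.3 kcal/mol (sizes only); eight in ten differences change by 0.8 kcal/mol at most; for the 393 pairs that can be ranked in the gas phase, the ranking in the conductor-like model of acetonitrile is the same in 383, reversed in none and too close to call in 10; this pair was itself counted.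

For one more pair from the class, take the difference as it stands in the gas phase and use that value in the conductor-like model of acetonitrile: eight pairs out of ten stay within 0.8 kcal/mol; the lower member stays the lower in 383 of 393 pairs that can be ranked; the 0.3 kcal/mol of a difference compares with 0.5 kcal/mol for a reaction energy on its own: larger, though not double; the counts compare one setting with the other and give no verdict on the continuum model.

The rule, applied to this pair, misses by 0.3 kcal/mol, within the 0.8 kcal/mol allowed; the fluoro member stays the lower member, in the gas phase and in the conductor-like model of acetonitrile.

How often such an estimate holds was counted on some computed cases of the class; for further cases it may hold less often.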